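Every bond stays in place on both sides of the step, and in each case the start and the end carry one and the same drawing. The answer concerns `c1c(ccc(C(Nc2n[nH]c3[CH2:2][N:3]([C:1](=[O:5])Nc4ccccc4)[CH2:4]c32)=O)c1)N1CCN(CC1)C`, compound P, and `[CH2:7]1[N:10]([C:6](=[O:9])N(C)C)[CH2:8]C1Oc1ccc2oc(-c3cc4n(cn3)ccc4)c/c(c2c1)=N\O`, compound Q. The step, each time, is a turn around the carbon-nitrogen bond in a urea. In each drawing a carbonyl carbon holds its oxygen and stands between a ring nitrogen and an outer nitrogen, and the moving bond joins that carbon to the ring nitrogen. The source of the geometries and energies is the neural network potential OrbMol v2. At the moving part, the drawings differ at both ends of the axis. In compound P, C1 bears an outer nitrogen carrying a hydrogen and a phenyl group, and N3 belongs to a pyrrolidine ring fused to a pyrazole. In compound Q, C6 bears a dimethylamino group, and N10 belongs to an azetidine ring, whose carbon opposite N10 carries an ether oxygen.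

Compound P comes first. Its C2 is attached to the pyrazole carbon beside the nitrogen carrying hydrogen, whereas C4 is attached to the pyrazole carbon beside the amide-bearing carbon, and the drawing tells these methylene carbons apart. At the outset C2 of compound P stands on the side of O5, and at the finish C4 does. C1-N3 of compound P moves from 1.36 Å through 1.44 Å at the top to 1.37 Å. The energies of this half turn follow. Energies are gas-phase electronic energy, measured from the starting minimum. The rotation here needs an 11.8 kcal/mol barrier for compound P. Each barrier comes from one starting conformer only. Counted from the start, the final form of compound P is 3.3 kcal/mol higher.

Compound Q makes the same half turn about its own axis. The side of O9 of compound Q is held by C7 at the outset and by C8 at the finish. C7 and C8 of compound Q are alike in the drawing, so any gap between the ends comes from the shape of the rest. C6-N10 of compound Q reads 1.44 Å at the top, against 1.39 Å at the outset and 1.39 Å at the finish. Its rotation requires a barrier of 6.6 kcal/mol for compound Q. End minus start of compound Q is 0.1 kcal/mol, too little to call one the lower.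

The comparison now takes both barriers together. The barrier of compound P is 5.2 kcal/mol higher than that of compound Q. Read this gap against the whole drawings. These molecules differ in more than the groups next to the axis. Away from the urea, compound P holds a methylpiperazinyl benzamide on its pyrazole, while compound Q holds, through its ether oxygen, a benzopyran oxime bearing a pyrrolopyrimidine. The potential was fitted to ωB97M-V in def2-TZVPD. Both profiles run from the outset through the top to the finish on that footing. One transition state was located for each molecule, and more may exist.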